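`COC(=O)C[N:5]=[N+:2]=[N-:3].C1COC([C:9]#[CH:6])O1`

We begin with the ring of reacting atoms at the saddle point: five atoms, with N5, N2 and N3 on one partner and C6 and C9 on the other. On the board we write `COC(=O)C[N:5]=[N+:2]=[N-:3].C1COC([C:9]#[CH:6])O1>>COC(=O)C[n:5]1[n:2][n:3][c:9](C2OCCO2)[cH:6]1`. The step drawn here, read from left to right, is a 1,3-dipolar cycloaddition of an azide to an alkyne.

Let us read the two sides. N5-C6 and N3-C9 are the new bonds. C6-C9 is a triple bond on the left and a bond of the new ring on the right. In the product, C9 carries the ring with two oxygen atoms, C6 keeps its hydrogen, and N5 keeps the methylene group of the ester.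

Our saddle point and the minima on both sides are optimised at B3LYP-D3(BJ)/def2-SVP, and every other level is a single point on those geometries. How high is the barrier at the geometry's own level? What do the other levels give for this saddle point? And how far does each one stand from the geometry's own level?

We fix our convention on the board: unless something else is named, an energy here is an electronic energy at B3LYP-D3(BJ)/def2-SVP in the gas phase and a barrier is counted from the complex of the two partners. For this step, the calculation has a barrier of 20.8 kcal/mol in electronic energy above the complex of the two partners at B3LYP-D3(BJ)/def2-SVP in the gas phase.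

We now write five lines beneath that entry. The first line carries a barrier of 19.1 kcal/mol in electronic energy above the complex of the two partners at B3LYP/6-31G(d)//B3LYP-D3(BJ)/def2-SVP in the gas phase. On the second line we put a barrier of 20.3 kcal/mol in electronic energy above the complex of the two partners at B3LYP/def2-SVP//B3LYP-D3(BJ)/def2-SVP in the gas phase. The third line holds a barrier of 21.5 kcal/mol in electronic energy above the complex of the two partners at B3LYP-D3(BJ)/def2-TZVP//B3LYP-D3(BJ)/def2-SVP in the gas phase. The fourth line has a barrier of 23.2 kcal/mol in electronic energy above the complex of the two partners at M06-2X/6-31G(d)//B3LYP-D3(BJ)/def2-SVP in the gas phase. The fifth line carries a barrier of 24.2 kcal/mol in electronic energy above the complex of the two partners at M06-2X/6-311+G(d,p)//B3LYP-D3(BJ)/def2-SVP in the gas phase.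

Now the reaction energies. Our starting entry here is a reaction energy that comes to -69.3 kcal/mol in electronic energy between the minima at the two ends of the path at B3LYP-D3(BJ)/def2-SVP in the gas phase. Down the same five lines, we note a reaction energy that comes to -71.3 kcal/mol in electronic energy between the minima at the two ends of the path at B3LYP/6-31G(d)//B3LYP-D3(BJ)/def2-SVP in the gas phase and then a reaction energy that comes to -70.4 kcal/mol in electronic energy between the minima at the two ends of the path at B3LYP/def2-SVP//B3LYP-D3(BJ)/def2-SVP in the gas phase. Next we write a reaction energy that comes to -64.1 kcal/mol in electronic energy between the minima at the two ends of the path at B3LYP-D3(BJ)/def2-TZVP//B3LYP-D3(BJ)/def2-SVP in the gas phase. The last two entries are a reaction energy that comes to -74.6 kcal/mol in electronic energy between the minima at the two ends of the path at M06-2X/6-31G(d)//B3LYP-D3(BJ)/def2-SVP in the gas phase and a reaction energy that comes to -69.9 kcal/mol in electronic energy between the minima at the two ends of the path at M06-2X/6-311+G(d,p)//B3LYP-D3(BJ)/def2-SVP in the gas phase.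

Let us go back to the barriers and take the lines in the same order, each against the geometry's own level. For the first line, with B3LYP-D3(BJ)/def2-SVP as the reference, B3LYP/6-31G(d)//B3LYP-D3(BJ)/def2-SVP gives a barrier, counted from the complex of the two partners, that is 1.7 kcal/mol lower, in electronic energy in the gas phase. The second line brings up a question of its own: what does the dispersion term do at this saddle point? At B3LYP-D3(BJ)/def2-SVP, in electronic energy, the D3(BJ) dispersion term moves the barrier, counted from the complex of the two partners, by 0.5 kcal/mol: the two values count as about the same. For the third line, with B3LYP-D3(BJ)/def2-SVP as the reference, B3LYP-D3(BJ)/def2-TZVP//B3LYP-D3(BJ)/def2-SVP moves the barrier, counted from the complex of the two partners, by no more than 0.7 kcal/mol, in electronic energy in the gas phase: the two values count as about the same. On the fourth line, with B3LYP-D3(BJ)/def2-SVP as the reference, M06-2X/6-31G(d)//B3LYP-D3(BJ)/def2-SVP gives a barrier, counted from the complex of the two partners, that is 2.4 kcal/mol higher, in electronic energy in the gas phase. On the fifth line, with B3LYP-D3(BJ)/def2-SVP as the reference, M06-2X/6-311+G(d,p)//B3LYP-D3(BJ)/def2-SVP gives a barrier, counted from the complex of the two partners, that is 3.4 kcal/mol higher, in electronic energy in the gas phase.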